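Two groups sit next to the reacting atoms in `Fc1ccc([C:5]#[N+:4][O-:6])cc1.C1CC1[C:8]#[CH:9]>>Fc1ccc(-[c:5]2[n:4][o:6][cH:9][c:8]2C2CC2)cc1`: a para-fluorophenyl ring on C5 and a cyclopropyl ring on C8. The step drawn here, read from left to right, is a 1,3-dipolar cycloaddition of a nitrile oxide to an alkyne. The left side holds two molecules. The first, `[O-:6][N+:4]#[C:5]c1ccc(F)cc1`, is para-fluorobenzonitrile oxide: one carbon of its benzene ring, the one para to fluorine, is bonded to C5, C5 is joined by a triple bond to N4, and N4 is joined by a single bond to O6. Formal charges stand on two of these atoms, plus on N4 and minus on O6. The second molecule, `[CH:9]#[C:8]C1CC1`, is cyclopropylacetylene, a terminal alkyne: its triple bond runs between C8, bonded to one carbon of the three-membered ring, and C9, which carries a hydrogen. The right side holds one molecule, `Fc1ccc(-[c:5]2[n:4][o:6][cH:9][c:8]2C2CC2)cc1`, an isoxazole with a five-membered ring and no formal charges. Two bonds are new there: C5-C8 forms between the former nitrile oxide carbon and the alkyne carbon with the cyclopropyl ring, and O6-C9 forms between oxygen and the alkyne carbon with the hydrogen. No bond breaks as drawn. C5-N4 and C8-C9, each drawn triple on the left, are bonds of the new ring on the right, each drawn double in a Kekulé form. The aryl and cyclopropyl groups stand on neighbouring ring carbons, and the ring carbon bonded to oxygen carries the hydrogen. N4 and O6 carry no substituent on either side. A reaction energy is the difference between the separate, relaxed molecules of the two sides; all energies are electronic energies in the gas phase; one set of geometries, optimised at B3LYP-D3(BJ)/def2-SVP, serves both levels. From B3LYP-D3(BJ)/def2-SVP to B3LYP-D3(BJ)/def2-TZVP this step's reaction energy goes from -79.0 kcal/mol to -72.7 kcal/mol: a shift of +6.3 kcal/mol. In this class, with 231 steps counted, the shift has a median of +6.5 kcal/mol, eight of ten from +5.4 kcal/mol to +7.7 kcal/mol; among those counted, this step lies inside that span. As to a further step of the class, its reaction energy at B3LYP-D3(BJ)/def2-SVP plus 6.5 kcal/mol stands for the one at B3LYP-D3(BJ)/def2-TZVP, give or take 1.2 kcal/mol, that span's farthest reach from its median; the margin tells how well the one level can stand in for the other in this class, not how accurate either is. On this step: -79.0 kcal/mol plus 6.5 kcal/mol gives -72.5 kcal/mol; the calculation at B3LYP-D3(BJ)/def2-TZVP has -72.7 kcal/mol, 0.2 kcal/mol away, inside the margin.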